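I start with which groups sit on the reacting atoms: `C[N:4]=[C:9]=[N:8]c1ccoc1.C[C:1](=[O:7])[OH:5]>>C/[N:4]=[C:9](/[NH:8]c1ccoc1)[O:7][C:1](C)=[O:5]`. The step drawn here, read from left to right, is an addition of a carboxylic acid to a carbodiimide over a ring of six, giving the O-acylisourea. N4 carries a methyl group. N8 carries a furan ring, bonded through a ring carbon that has no bond to the ring oxygen. C9 stands between these two nitrogens, double-bonded to each, and carries nothing else. In the acid, C1 carries a methyl group, the carbonyl oxygen O7 and the hydroxyl oxygen O5, and O5 carries H5. The hydrogen H5 passes from O5 to N8: O5-H5 breaks and N8-H5 forms, which gives N8 three neighbours, the furan ring, H5 and C9. C9-O7 forms, joining the acid to the carbodiimide carbon through its carbonyl oxygen. N8-C9 drops to a single bond, O7-C1 drops to a single bond, and C1-O5 rises to a double bond. In the product, C9 has three neighbours: N4 by a double bond, N8 and O7 by single bonds. C1 is bonded to O7, with O5 as its carbonyl oxygen. The level is B3LYP-D3(BJ)/def2-SVP throughout, and the kind of energy is electronic; no structure was relaxed in a solvent model: each such model acts on the gas-phase geometries as they are; barriers are heights above the separated molecules. This step's barrier is 2.3 kcal/mol in the gas phase and 4.9 kcal/mol in a conductor-like polarizable continuum model of toluene; the shift with the change of medium is +2.6 kcal/mol. Looking at all 31 counted steps of this class, eight of ten shifts lie from +1.7 kcal/mol to +2.6 kcal/mol, around a median of +2.3 kcal/mol; this step belongs to those counted and lies at the upper edge of that span. If a further step of this class is in question, the barrier in the gas phase plus 2.3 kcal/mol serves as the estimate of the one in the conductor-like model of toluene; the margin that goes with the estimate is 0.6 kcal/mol (so far does the span reach from its median); the margin takes up the spread of the shift: how near a continuum model comes to a real solvent is another matter. On the present step 2.3 kcal/mol plus 2.3 kcal/mol comes out at 4.6 kcal/mol; the barrier computed in the conductor-like model of toluene is 4.9 kcal/mol, a distance of 0.3 kcal/mol, inside the margin; had nothing been added, 2.6 kcal/mol would lie between the two. This step's gas-phase barrier is better taken from ωB97M-V/def2-TZVP, which on the same geometries gives 8.3 kcal/mol.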